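Which groups sit at the reacting atoms of the step below, and which bonds are new on its product side? The groups on and next to those atoms stand in the drawing: `COC[C:8]([N-:1][N+:6]#[C:9]C)=[C:10](C)[CH3:2]>>COC/[C:8](=[N:1]/[N:6]=[CH:9]/C)[C:10](C)=[CH2:2]`. The step drawn here, read from left to right, is a [1,6] shift of hydrogen from a methyl group, cis to the dipole on the far carbon of the vinyl group, to the nitrile carbon of an N-vinyl nitrile imine, giving an azine. This shift is one of two rival steps of this nitrile imine, and this calculation does not show it to beat the other, ring closure to a 4H-pyrazole.

In the reactant, C9 carries a methyl group and is triply bonded to N6, which bears a positive formal charge. N6 is bonded to N1, which bears a negative formal charge. N1 sits on C8, and C8 also carries a methoxymethyl group. C8 is doubly bonded to C10, and C10 carries two methyl groups; one of these is C2, the carbon that holds H2.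

The product, an azine, has no formal charges. H2 passes from C2 to C9: H2-C9 forms and H2-C2 breaks. C9 then carries the former H2 and a methyl group. N6-C9, a triple bond in the reactant, is a double bond in the product. C8-N1 rises to a double bond. C10-C8 drops to a single bond. C2-C10 rises to a double bond, and C2 is a methylene group in the product, on a C10 that also carries a methyl group.

Reaction energies are differences between the reactant and the product, each at its lowest located minimum; all energies are electronic energies in the gas phase; one set of geometries, optimised at B3LYP-D3(BJ)/def2-SVP, serves both levels. This step's reaction energy is -19.0 kcal/mol at B3LYP-D3(BJ)/def2-SVP and -20.4 kcal/mol at B3LYP-D3(BJ)/def2-TZVP: the reaction energy shifts by -1.4 kcal/mol. Among the 99 steps counted for this class, the shift has its median at -1.4 kcal/mol; -1.9 kcal/mol to -0.7 kcal/mol holds eight of ten; this step, one of those counted, lies inside that span. With a further step of this class in hand, the reaction energy at B3LYP-D3(BJ)/def2-TZVP is estimated as the one at B3LYP-D3(BJ)/def2-SVP less 1.4 kcal/mol; 0.7 kcal/mol is the margin, as far as that span reaches from the median; it is the shift's spread that the margin measures: how near either level comes to the true value is another matter. Worked on this step, -19.0 kcal/mol less 1.4 kcal/mol makes -20.4 kcal/mol: the value at B3LYP-D3(BJ)/def2-TZVP, to the tenth; if the 1.4 kcal/mol is left out, the gap comes to 1.4 kcal/mol.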